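The bonds to be made and broken are named here by their atom labels, and all of them are read from the reaction as drawn: `FC(F)(F)[C:2]([CH:10]=[C:6]=[O:1])=[O:4].FC(F)C[CH:8]=[O:3]>>FC(F)C[C@H:8]1[O:4][C:2](C(F)(F)F)=[CH:10][C:6](=[O:1])[O:3]1`. The step drawn here, read from left to right, is a [4+2] cycloaddition of an alpha-oxoketene with a carbonyl compound to a 1,3-dioxin-4-one.

On the left stand two molecules. The first, `[O:1]=[C:6]=[CH:10][C:2](=[O:4])C(F)(F)F`, is the alpha-oxoketene: its ketene unit runs from O1 through C6 to C10, and C10 is joined to the ketone carbon C2, whose oxygen is O4. The second, `[O:3]=[CH:8]CC(F)F`, is an aldehyde, with C8 as its carbonyl carbon and O3 as its oxygen. On the right stands one molecule, `O=C1C=C(C(F)(F)F)O[C@H](CC(F)F)O1`, built on a six-membered ring that holds two oxygen atoms.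

Two bonds form, both between the two molecules: O4-C8 joins the ketone oxygen to the aldehyde carbon, and C6-O3 joins the central carbon of the ketene to the aldehyde oxygen. The drawing breaks no bond outright; what is given up is the second bond of a double bond in three places. C8-O3 drops to a single bond, O4-C2 drops to a single bond, and C10-C6 drops to a single bond. C2-C10 rises to a double bond.

At the reacting atoms, the trifluoromethyl group stands on C2, and a methylene carbon bearing a difluoromethyl group stands on C8. In the product C8 is a stereocentre, drawn with one configuration.

The class is one in which two molecules become one; for both reaction energies the reactant side's energy is taken off the product side's: a difference between the separate, relaxed molecules of the two sides; the level is B3LYP-D3(BJ)/def2-SVP in the gas phase, for geometries and harmonic frequencies too; each species counts as an ideal gas at 1 atm, 298.15 K. This step has an electronic reaction energy of -33.5 kcal/mol; in free energy it stands at -13.4 kcal/mol: a correction of +20.1 kcal/mol. The entropy term alone comes to +16.2 kcal/mol: the product is one molecule where two moved and turned freely, and that motion is now vibration; beside the entropy term stands +3.9 kcal/mol of zero-point energy and thermal enthalpy. Taking every class together, over 22,021 computed steps in which two molecules become one, none larger than 28 non-hydrogen atoms, the median correction is +18.1 kcal/mol, four in five from +16.1 kcal/mol to +19.7 kcal/mol; without a class to go by, the estimate is the electronic reaction energy plus 18.1 kcal/mol, give or take 2.0 kcal/mol. The margin is too narrow for some kinds of joining, though, whose correction is only about 15 kcal/mol. In this one class 473 steps are counted: median correction +19.7 kcal/mol, four fifths of them between +18.8 kcal/mol and +20.5 kcal/mol; this step's own correction lies inside that range. With the class known, add 19.7 kcal/mol to a further step's electronic reaction energy to get the one in free energy, with a margin of 0.9 kcal/mol, that range's farthest reach from its median; neither margin says how accurate a reaction energy is at this level: each measures the spread of the correction. Worked on this step, the rule by the count of molecules gives -15.4 kcal/mol; computed: -13.4 kcal/mol; 2.0 kcal/mol apart, inside the count's margin of 2.0 kcal/mol. Worked with the class's median, -33.5 kcal/mol plus 19.7 kcal/mol comes to -13.8 kcal/mol, 0.4 kcal/mol from the computed -13.4 kcal/mol, inside the class's margin of 0.9 kcal/mol; the nearer estimate is the class's.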